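`Fc1ccc(/[CH:8]=[S+:1]/[O-:9])cc1.C[C:4]#[C:6]Br`

Groups first. On the sulfine side, C8 carries one hydrogen and a para-fluorophenyl ring, S1 sits next to it with a formal plus, and O9 hangs on S1 with a formal minus. On the alkyne side, C4 carries a methyl group and C6 carries bromine. The reaction as drawn: `Fc1ccc(/[CH:8]=[S+:1]/[O-:9])cc1.C[C:4]#[C:6]Br>>C[C:4]1=[C:6](Br)[O:9][S:1][C@H:8]1c1ccc(F)cc1`. As drawn, from left to right, this step is a 1,3-dipolar cycloaddition of a sulfine (a thiocarbonyl oxide) to an alkyne. Reading the drawing, C8-C4 and O9-C6 are new bonds, C8-S1 drops to a single bond and C4-C6 drops to a double bond. The product ring has five atoms: C4, C6, O9, S1 and C8.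

Next, what one would expect from the structures alone. The forecaster reasoned that the alkyne was otherwise unactivated. It judged the sulfine a weak dipole. Pressure between the aryl group on C8 and the methyl group on C4 should add to the cost. The forecaster expected a barrier of the kind a weak dipole would have with a plain alkyne. For the overall energy, two new sigma bonds should replace two pi bonds, and the forecaster expected a strongly exothermic exchange. A weak sulfur-oxygen single bond in the ring should temper that gain, and the lost stabilisation of the dipole should do the same.

For the energies, unless something else is named, an energy here is an electronic energy at ωB97M-V/def2-TZVP on geometries from B3LYP-D3(BJ)/def2-SVP in the gas phase, and a barrier is counted from the separated molecules. The calculation gives a barrier in electronic energy above the separated molecules at ωB97M-V/def2-TZVP//B3LYP-D3(BJ)/def2-SVP in the gas phase that comes to 20.8 kcal/mol. On the height of that saddle point, the blind forecast of 24.0 kcal/mol for the barrier in electronic energy above the separated molecules at ωB97M-V/def2-TZVP//B3LYP-D3(BJ)/def2-SVP in the gas phase was 3.2 kcal/mol too high.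

Now the other kinds of energy, one at a time. Next comes a barrier in electronic energy with zero-point energy above the separated molecules at ωB97M-V/def2-TZVP//B3LYP-D3(BJ)/def2-SVP in the gas phase that comes to 21.8 kcal/mol. Then there is a barrier in enthalpy above the separated molecules at ωB97M-V/def2-TZVP//B3LYP-D3(BJ)/def2-SVP in the gas phase that comes to 21.3 kcal/mol. The thermal treatment brings a barrier in free energy (harmonic, 1 atm) above the separated molecules at ωB97M-V/def2-TZVP//B3LYP-D3(BJ)/def2-SVP in the gas phase that comes to 34.3 kcal/mol. Handling the low modes gives a barrier in free energy (low modes after Grimme, 1 atm) above the separated molecules at ωB97M-V/def2-TZVP//B3LYP-D3(BJ)/def2-SVP in the gas phase that comes to 34.9 kcal/mol. The standard state for dissolved molecules is the fixed reference concentration at which each species enters its free energy. Moving to that reference, the saddle point has a barrier in free energy (harmonic, 1 M) above the separated molecules at ωB97M-V/def2-TZVP//B3LYP-D3(BJ)/def2-SVP in the gas phase that comes to 32.5 kcal/mol. Its partner number is a barrier in free energy (low modes after Grimme, 1 M) above the separated molecules at ωB97M-V/def2-TZVP//B3LYP-D3(BJ)/def2-SVP in the gas phase that comes to 33.0 kcal/mol.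

Now the zero. Here the calculation has a barrier in electronic energy above the complex of the two partners at ωB97M-V/def2-TZVP//B3LYP-D3(BJ)/def2-SVP in the gas phase that comes to 25.7 kcal/mol. The same saddle point then shows a barrier in free energy (harmonic, 1 M) above the complex of the two partners at ωB97M-V/def2-TZVP//B3LYP-D3(BJ)/def2-SVP in the gas phase that comes to 29.9 kcal/mol. Treating the low modes gives a barrier in free energy (low modes after Grimme, 1 M) above the complex of the two partners at ωB97M-V/def2-TZVP//B3LYP-D3(BJ)/def2-SVP in the gas phase that comes to 28.1 kcal/mol. Counted from the complex of the two partners the barrier in electronic energy at B3LYP-D3(BJ)/def2-SVP in the gas phase is 6.5 kcal/mol higher than counted from the separated molecules. Keep basis-set superposition in mind: with a double-zeta basis, partners that sit close use each other's basis functions, so the complex and the saddle point both come out a few kcal/mol too low relative to the separated molecules.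

Finally, where the step leads. The step has a reaction energy in electronic energy between the separate, relaxed molecules of the two sides at ωB97M-V/def2-TZVP//B3LYP-D3(BJ)/def2-SVP in the gas phase that comes to -55.1 kcal/mol. The path shows a reaction energy in electronic energy between the minima at the two ends of the path at ωB97M-V/def2-TZVP//B3LYP-D3(BJ)/def2-SVP in the gas phase that comes to -50.3 kcal/mol. The same path has a reaction energy in electronic energy between the minima at the two ends of the path at B3LYP-D3(BJ)/def2-SVP in the gas phase that comes to -57.1 kcal/mol. The blind forecast of -32.0 kcal/mol for the reaction energy in electronic energy between the separate, relaxed molecules of the two sides at ωB97M-V/def2-TZVP//B3LYP-D3(BJ)/def2-SVP in the gas phase was 23.1 kcal/mol too high.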